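`[BH3-:4][NH3+:9].Fc1cccc([CH:5]=[O:1])c1>>[BH2:4][NH2:9].Fc1cccc([CH2:5][OH:1])c1`

`[BH3-:4][NH3+:9].FC(F)[CH:5]=[O:1]>>[BH2:4][NH2:9].FC(F)[CH2:5][OH:1]`

One class holds both reactions shown: taken from left to right as drawn, either one is a transfer of two hydrogens from an amine borane to a carbonyl group.

Same in both: the amine borane `[BH3-:4][NH3+:9]` stands on the left-hand side and `[BH2:4][NH2:9]` on the right-hand side. Beside the amine borane sits an aldehyde: `Fc1cccc([CH:5]=[O:1])c1` in the 3-fluorophenyl member, `FC(F)[CH:5]=[O:1]` in the difluoromethyl member. Across the arrow, each aldehyde has become its primary alcohol, `Fc1cccc([CH2:5][OH:1])c1` and `FC(F)[CH2:5][OH:1]` respectively.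

Bond changes, the same labels for both members: the right-hand side has H9-O1 and H4-C5, which the left-hand side lacks. H9-N9 and B4-H4 are gone. C5-O1 drops to a single bond. B4 and N9 carry formal charges on the left and none on the right.

The changed group is the one on C5, an atom whose bonds change, and it stays there on both sides. In the 3-fluorophenyl member, a ring carbon is bonded to C5, and the fluorine sits further off, meta to that carbon. In the difluoromethyl member, the carbon bonded to C5 itself bears two fluorines. Note for later: on the left, C5 in either member is the carbonyl carbon; on the right, it holds H4 and O1. The group has no bond to B4 or N9 on either side, and on the right those two stand in a separate molecule.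

Reaction energies are ranked with their signs, the more negative being the lower, and not ranked at 1.0 kcal/mol or less apart; gas phase and electronic energy are common to the four reaction energies; the four numbers rest on the structures optimised at B3LYP-D3(BJ)/def2-SVP; one definition serves both members: right-hand side less left-hand side, taken between the separate, relaxed molecules of the two sides.

The 3-fluorophenyl member has a reaction energy of -18.4 kcal/mol at B3LYP/def2-SVP, the difluoromethyl member one of -30.6 kcal/mol, so that the difluoromethyl member lies 12.2 kcal/mol lower.

At B3LYP-D3(BJ)/def2-SVP, -18.4 kcal/mol is computed as the reaction energy of the 3-fluorophenyl member, -30.5 kcal/mol as that of the difluoromethyl member, so that the difluoromethyl member lies 12.1 kcal/mol lower.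

The difference, the difluoromethyl member's reaction energy less the 3-fluorophenyl member's, is what a formal exchange would cost or give: the difluoromethyl member's reaction forwards together with the 3-fluorophenyl member's backwards.

Putting B3LYP-D3(BJ)/def2-SVP in place of B3LYP/def2-SVP shifts the 3-fluorophenyl member's reaction energy by 0.0 kcal/mol and the difluoromethyl member's by +0.1 kcal/mol; with its sign, the difference is -12.2 kcal/mol before and -12.1 kcal/mol after the change, 0.1 kcal/mol apart.

In this class, where 271 pairs of 249 reactions are counted, this change of level shifts a reaction energy by 0.5 kcal/mol and the difference within a pair by 0.3 kcal/mol, median sizes; in eight pairs out of ten the difference changes by at most 0.6 kcal/mol; for the 202 pairs that can be ranked at B3LYP/def2-SVP, the ranking at B3LYP-D3(BJ)/def2-SVP is the same in 187, reversed in none and too close to call in 15; that count includes this pair.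

In the case of one more pair from this class, the difference at B3LYP/def2-SVP serves as the estimate at B3LYP-D3(BJ)/def2-SVP, to within 0.6 kcal/mol eight times out of ten; the ranking is kept in 187 of 202 ranked pairs; for a single reaction energy the median shift is 0.5 kcal/mol, above the difference's 0.3 kcal/mol yet under two times that; whether either level is right in itself, these counts do not say.

Carried over unchanged, this pair's difference would be off by 0.1 kcal/mol, within the 0.6 kcal/mol allowed; the ranking is the same both times: the difluoromethyl member lies lower at B3LYP/def2-SVP and at B3LYP-D3(BJ)/def2-SVP.

How often such an estimate holds was counted on some computed cases of the class; for further cases it may hold less often.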